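`[Pd+:3]<-1<-2(<-[P:2](C(C)C)(C(C)C)CC[P:5]2(C(C)C)C(C)C)([c:6]2cc(NC(NCc3c[nH]c4ccccc43)=O)cc(c2)Br)<-[CH:4](C(OC)=O)=[CH2:1]1`

A: On both sides of this step the phosphorus chelate stays on Pd3, the ring keeps its bromine and its urea arm, and C4 keeps its methyl ester.

B: Here is the step: `[Pd+:3]<-1<-2(<-[P:2](C(C)C)(C(C)C)CC[P:5]2(C(C)C)C(C)C)([c:6]2cc(NC(NCc3c[nH]c4ccccc43)=O)cc(c2)Br)<-[CH:4](C(OC)=O)=[CH2:1]1>>[Pd+:3]<-12<-3(<-[P:5](CC[P:2]3(C(C)C)C(C)C)(C(C)C)C(C)C)<-[c:6]3([cH]1c(Br)cc(NC(NCc1c4ccccc4[nH]c1)=O)c3)[CH2:1][C@H:4]2C(OC)=O`. Behind both energies and geometries stands a neural network potential named OrbMol v2.

A: What sits on Pd3 at the start?

B: At the start Pd3 carries bis(diisopropylphosphino)ethane. The ring is bonded to Pd3 through C6, and the alkene C4-C1 sits on Pd3 side-on, with the ester on C4 and C1 as its bare methylene end. The urea joins the ring to a methylene on the indole. The complex carries one positive charge overall, with no counterion. This is a single step of the cycle, from a complex taken as formed.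

A: And what is the event?

B: What happens here is the shift of an aryl carbon from cationic palladium to a bound alkene. In the drawing C6-C1 forms while Pd3-C1 breaks and Pd3-C6 loosens. Afterwards C4 carries Pd3, the ester and C1, and C1 is a methylene bonded to the ring.

A: How do the ligands lie?

B: At the start C6 stands across Pd3 from P5, at the end C4 from P2, and no rearranged form was examined. At the start the alkene already lies near the plane of the other ligands, and the cost of turning it from an upright form is not counted. At the end the ring that moved is held side-on by Pd3, through C6 and a neighbouring carbon, drawn as two arrows.

A: The forecaster was given the structures, the type of step, the method and a remark on the start, but no number. The forecaster took the cationic metal for electron-poor and saw it holding the acrylate only weakly, since the ester drew density from the alkene, and it counted that weak hold in favour of insertion. It judged the start not far from the reactive geometry, with little rotation needed. It argued that the aryl group would shift well, its pi system staying on Pd3 while C6 moved towards C1, and that the strong donor P5 opposite C6 weakened Pd3-C6. It had the aryl group attack the unhindered, electrophilic terminal carbon C1 while Pd3 stayed on C4 beside the ester, and it gave the isopropyl groups and the distant urea and indole arm little weight, which pointed to a fairly mild barrier. It placed the saddle point early to central, with Pd3-C6 stretching only a little as the ipso carbon stayed attached. For the end it weighed the new carbon-carbon sigma bond against the lost alkene pi bond and the aryl bond to the metal, let side-on contact with the arene partly fill the vacant site, and called the step clearly exothermic.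

B: What did the calculation find for the forming bond?

A: At the transition state C6-C1 is 2.05 Å; it is 2.68 Å at the start and 1.52 Å at the end. At the start C4-C1 is 1.36 Å, at the saddle point 1.42 Å, at the end 1.52 Å.

B: And for the bonds to Pd3?

A: Pd3-C6 passes from 2.06 Å at the start to 2.15 Å at the saddle. Pd3-C1 runs from 2.35 Å through 2.30 Å in the transition state to 2.74 Å. At the transition state Pd3-C4 is 2.16 Å, at the end 2.10 Å. Pd3-P5 measures 2.31 Å at the transition state, against 2.39 Å at the start and 2.25 Å at the end. Pd3-P2 runs from 2.30 Å through 2.33 Å in the transition state to 2.38 Å. The angle C6-Pd3-C4 moves from 103° at the start to 90° in the transition structure.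

B: How did the forecast do on those distances?

A: The forecast of 2.05 Å for C6-C1 at the transition state met the computed value. On Pd3-C6 at the transition state the forecaster offered 2.14 Å, which is 0.01 Å too short.

B: OrbMol v2 imitates ωB97M-V/def2-TZVPD; a small network taught at that level on like steps corrected its electronic energies.

A: Where does the scale begin?

B: Barriers count from the starting form, as gas-phase electronic energy. The complex faces a climb of 7.0 kcal/mol to the saddle point. The path was followed from a single starting conformer.

A: And the far side?

B: The second minimum sits 19.8 kcal/mol below the first. That leaves an activation barrier of 26.8 kcal/mol for the way back.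

A: How did the forecast do on the energies?

B: On the barrier the forecaster offered 13.0 kcal/mol, which is 6.0 kcal/mol too high. The guess of -15.0 kcal/mol for end minus start came out 4.8 kcal/mol too high.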